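The forecaster could see the drawing of the two ends and the list of bonds that change, and it could see no number from any calculation. We put the step on the board as drawn: `C/[N:9]=[C:7](\C)[O:3][C:2](=O)c1cccc(Cl)c1>>C[N:9]([C:7](C)=[O:3])[C:2](=O)c1cccc(Cl)c1`. The step drawn here, read from left to right, is a Mumm rearrangement. Let us read the left side slowly. N9 carries a methyl group and is doubly bonded to C7. C7 carries a second methyl group and a single bond to O3, and O3 is bonded to C2, the carbonyl carbon that holds the chlorophenyl ring. On the right side N9 is bonded to C2 as well as to C7, and O3 has become the carbonyl oxygen on C7. So N9-C2 forms, O3-C2 breaks, C7-O3 rises to a double bond and C7-N9 drops to a single bond.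

What would somebody expect from this much? The forecaster pictured a ring through N9, C7, O3 and C2. It reasoned that C2 would become tetrahedral-like as the nitrogen came in and the oxygen went out. It argued that this ring would cost energy, and that both partial bonds would have to be long at the same moment. It thought the nitrogen a fairly good nucleophile and expected the chlorophenyl ring to help at C2. The forecaster concluded with one figure for the barrier. For the geometry the forecaster reasoned that a ring closing and opening at one carbon should be roughly symmetric in its two partial bonds. It expected the forming N9-C2 bond to be a little longer than the breaking O3-C2 bond, with both stretched beyond normal single bonds. It concluded that the transition state would be central along the path.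

We keep those items on the board and go to the calculation, one at a time. Where do the two bonds at C2 start and finish? The path begins with O3-C2 at 1.39 Å at the reactant end of the path and ends with N9-C2 at 1.42 Å at the product end of the path. What lies between them? The calculation locates a saddle point with a single imaginary frequency of 367i cm-1. And what moves in that mode? Of the stretching of the two forming and breaking bonds in the imaginary mode, N9-C2 makes up 46%, and of the stretching of the two forming and breaking bonds in the imaginary mode, O3-C2 makes up 54%.

Now the distances themselves, and we take the forming bond on its own. The optimised structure has N9-C2 at 1.85 Å at the transition state. The forecast of 1.95 Å for N9-C2 came out 0.10 Å too long, which counts as a hit. For the breaking bond we write down O3-C2 at 1.73 Å. The forecast of 1.85 Å for O3-C2 came out 0.12 Å too long, which counts as a hit.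

We want a second measure of each bond's progress, and a definition is due: the bond orders are of Wiberg's kind, in the IAO basis and the charges are IAO charges, at B3LYP-D3(BJ)/def2-SVP. At C2 we write an N9-C2 bond order of 0.46 at the transition state beside an O3-C2 bond order of 0.51. At C7 the pair is a C7-O3 bond order of 1.27 and a C7-N9 bond order of 1.56. Against the two ends of the path, N9-C2 has made 43% of its change in bond order, and O3-C2 has made 46% of its change in bond order. On average the two forming and breaking bonds stand at 44% of their change in bond order. Where does that place the saddle point along the path? The blind forecast that the transition state would be central holds: the transition state is central. At the transition state, O3-C2 and N9-C2 are about equally far along, with a synchronicity of 0.97 at the transition state.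

What do the three atoms around the moving group carry along the way? N9 goes from -0.32 e on N9 at the reactant end of the path to -0.25 e on N9 at the transition state. O3 goes from -0.36 e on O3 at the reactant end of the path to -0.43 e on O3 at the transition state. For C2 the pair is 0.53 e on C2 at the reactant end of the path and 0.49 e on C2 at the transition state.

That leaves the energy, the item we have kept for the end. What follows is electronic energy at ωB97X-D/def2-SVP on geometries from B3LYP-D3(BJ)/def2-SVP in the gas phase wherever nothing else is named, with each barrier counted from the minimum at the reactant end of the path. The step as a whole has a reaction energy in electronic energy between the minima at the two ends of the path at ωB97X-D/def2-SVP//B3LYP-D3(BJ)/def2-SVP in the gas phase that comes to -17.4 kcal/mol. How high is the climb on the way there? On the geometries optimised at B3LYP-D3(BJ)/def2-SVP, the saddle point's and those of the minima on both sides, the barrier in electronic energy above the minimum at the reactant end of the path in the gas phase comes to 18.0 kcal/mol at B3LYP-D3(BJ)/def2-SVP, 18.0 kcal/mol at B3LYP-D3(BJ)/6-31G(d), 16.4 kcal/mol at PBE0-D3(BJ)/def2-TZVP, 18.8 kcal/mol at ωB97M-V/def2-TZVP and 18.6 kcal/mol at ωB97X-D/def2-SVP. The blind forecast of 31.0 kcal/mol for the barrier in electronic energy above the minimum at the reactant end of the path at ωB97X-D/def2-SVP//B3LYP-D3(BJ)/def2-SVP in the gas phase came out 12.4 kcal/mol too high.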